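`Cl[C:5]#[CH:7].C[B:3](C)[Cl:6]`

In the alkyne chloroethyne, a chlorine atom sits on C5 and a hydrogen atom on C7; in chlorodimethylborane, B3 carries two methyl groups and the chlorine atom Cl6. The step as drawn is `Cl[C:5]#[CH:7].C[B:3](C)[Cl:6]>>C[B:3](C)/[C:5](Cl)=[CH:7]\[Cl:6]`. The step drawn here, read from left to right, is a haloboration of an alkyne, boron and the halogen adding to one side over four centres. Chloroethyne, `Cl[C:5]#[CH:7]`, supplies the two carbon atoms of the triple bond, and chlorodimethylborane, `C[B:3](C)[Cl:6]`, supplies the boron atom and the halogen that add to them. The product side holds one molecule, `C[B:3](C)/[C:5](Cl)=[CH:7]\[Cl:6]`, a chlorinated alkene that bears a dimethylboryl group. Two bonds are new there: C5-B3 joins boron to the carbon that already bears chlorine, and C7-Cl6 places a halogen on the carbon that bears hydrogen. One bond is gone: B3-Cl6. Between C5 and C7, the drawing has a triple bond on the reactant side and a double bond on the product side. Across that double bond, B3 and Cl6 are drawn on the same side. For both reaction energies the reactant side's energy is taken off the product side's: a difference between the separate, relaxed molecules of the two sides; throughout this class two molecules become one; everything here is at B3LYP-D3(BJ)/def2-SVP in the gas phase, the geometries and harmonic frequencies too; free energies are for ideal gases at 298.15 K, each species at 1 atm. This step's reaction energy is -22.0 kcal/mol in electronic energy and -8.7 kcal/mol in free energy: a correction of +13.3 kcal/mol. Two molecules end as one, so free motion has turned into vibration: the entropy term alone comes to +11.4 kcal/mol; the rest of the correction, +1.9 kcal/mol, is zero-point energy and thermal enthalpy. Over 22,021 computed steps of every class in which two molecules become one (up to 28 non-hydrogen atoms), the correction has a median of +18.1 kcal/mol, and four in five lie between +16.1 kcal/mol and +19.7 kcal/mol; so a step of no known class is estimated by its electronic reaction energy plus 18.1 kcal/mol, with 2.0 kcal/mol as the margin. That count is mostly of cycloadditions, though, and a whole class of any kind can lie outside its margin, often at about 15 kcal/mol. In this one class 62 steps are counted: median correction +13.7 kcal/mol, four fifths of them between +12.6 kcal/mol and +14.6 kcal/mol; this step's own correction lies inside that range. On a further step of the class the estimate of the reaction energy in free energy is its electronic reaction energy plus 13.7 kcal/mol, give or take 1.1 kcal/mol (how far that range reaches from its median); the two margins come from how far the corrections scatter; the error of the level itself is in neither. Worked on this step, the rule by the count of molecules gives -3.9 kcal/mol; computed: -8.7 kcal/mol; 4.8 kcal/mol apart, outside the count's margin of 2.0 kcal/mol. By the class's rule the estimate is -22.0 kcal/mol plus 13.7 kcal/mol, or -8.3 kcal/mol: a gap of 0.4 kcal/mol to the computed -8.7 kcal/mol, inside that rule's margin of 1.1 kcal/mol; the nearer estimate is the class's.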